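Let us start where nothing has happened yet, with two separate molecules lying side by side. One is `O=C(O)O`, written with labels as `O[C:2](O)=[O:1]`. The other is `NC=O`, with labels `N[CH:6]=[O:5]`. Look at what each of them offers. In one partner, carbon C2 carries two hydroxyl groups and a double bond to oxygen O1. In the other, carbon C6 carries an amino group, a hydrogen and a double bond to oxygen O5. So you have two carbonyl groups, and nothing links them.

Now look at the product, `N[CH:6]1[O:1][C:2](O)(O)[O:5]1`. What has been built? A ring of four atoms, in which carbon and oxygen alternate. You can read the changes off the drawings. C2-O5 forms. O1-C6 forms as well. C2-O1 drops to a single bond, and C6-O5 drops to a single bond. The two hydroxyl groups stay on C2 and the amino group stays on C6. The reacting atoms at the transition state are the same four that make up the ring.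

That leaves you with things the drawings cannot tell. How high is the climb? Where along the path does the top lie? And how far has each new bond come at a given place?

Two conventions are needed for the walk. For the energies, what follows is electronic energy at B3LYP-D3(BJ)/def2-SVP in the gas phase wherever nothing else is named, with each barrier counted from the complex of the two partners. For the bonds, the bond orders are of Wiberg's kind, in the IAO basis.

Take the reactant end and watch the two gaps between the partners, carbon to oxygen on either side of the future ring. The calculation finds that at 1% of the stretch of the path in which the bonds change the electronic energy at B3LYP-D3(BJ)/def2-SVP in the gas phase is 23.9 kcal/mol above the complex of the two partners, with C2-O5 at 2.17 Å (bond order 0.06), O1-C6 at 2.28 Å (0.04).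

Where is the top? According to the calculation, the transition state comes at 58% of the stretch of the path in which the bonds change. Stop there and look at the same two contacts again: at 58% of the stretch of the path in which the bonds change the electronic energy at B3LYP-D3(BJ)/def2-SVP in the gas phase is 55.2 kcal/mol above the complex of the two partners, with C2-O5 at 1.68 Å (bond order 0.52), O1-C6 at 1.87 Å (0.38). How is that position to be classed? In the calculation's terms, judged by how far the bond changes have come, the transition state is central.

What about the height itself? For this ring closure the calculation gives a barrier of 55.2 kcal/mol in electronic energy above the complex of the two partners at B3LYP-D3(BJ)/def2-SVP in the gas phase. Taking the same geometries to the second method, it gives a barrier of 50.7 kcal/mol in electronic energy above the complex of the two partners at ωB97M-V/def2-TZVP//B3LYP-D3(BJ)/def2-SVP in the gas phase.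

You also asked about the progress of each new bond. For one of them, the calculation finds that C2-O5 reaches half of its change at 52% of the stretch of the path in which the bonds change. For the other, O1-C6 reaches half of its change at 63% of that stretch. And is there a resting place anywhere between the ends? By the calculation, the path runs in one stage.

Now move past the top and on to the product end. Keep your eye on the same two carbon-oxygen contacts, which are now edges of the four-membered ring, and on the energy that goes with them. There the calculation finds that at 100% of the stretch of the path in which the bonds change the electronic energy at B3LYP-D3(BJ)/def2-SVP in the gas phase is 44.0 kcal/mol above the complex of the two partners, with C2-O5 at 1.44 Å (bond order 0.85), O1-C6 at 1.51 Å (0.80).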